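Which groups sit on or next to the reacting atoms? The reaction as drawn is `O=[C:3]=[CH:6]F.CC(C)[CH:8]=[O:7]>>CC(C)[C@H:8]1[C@H:6](F)[C:3](=O)[O:7]1`. On the ketene side, `O=[C:3]=[CH:6]F`, fluorine sits on C6, which is double-bonded to the carbonyl carbon C3. On the aldehyde side, `CC(C)[CH:8]=[O:7]`, an isopropyl group sits on C8, which is double-bonded to the oxygen O7.

As drawn, from left to right, this step is a [2+2] cycloaddition of a ketene with a carbonyl compound to a beta-lactone.

Which bonds are new on the product side? Two bonds form, C6-C8 and C3-O7, and each joins an atom of the ketene to an atom of the aldehyde.

What becomes of the two double bonds between the reacting atoms? C6-C3 drops to a single bond, and C8-O7 drops to a single bond.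

What does the product look like? The single molecule `CC(C)[C@H:8]1[C@H:6](F)[C:3](=O)[O:7]1` holds a four-membered ring, running C3, C6, C8, O7. Fluorine and the isopropyl group stand on the neighbouring ring carbons C6 and C8, and both of these carbons are drawn as stereocentres.

The two reaction energies told here are taken between the separate, relaxed molecules of the two sides, as the product side's energy less the reactant side's; a single level serves throughout, B3LYP-D3(BJ)/def2-SVP in the gas phase, for geometries and harmonic frequencies too; in this class two molecules become one. In electronic energy the reaction energy is -44.5 kcal/mol, with zero-point energy -39.6 kcal/mol: this step's correction comes to +4.9 kcal/mol. Every vibration keeps some energy even at absolute zero, its zero-point energy; two molecules end as one, so free motion has turned into further vibrations, and the product side holds more zero-point energy. Over all 22,029 computed steps in which two molecules become one, whatever their class, none larger than 28 non-hydrogen atoms, the median correction is +4.5 kcal/mol, four in five from +3.4 kcal/mol to +5.6 kcal/mol; without a class to go by, the estimate is the electronic reaction energy plus 4.5 kcal/mol, give or take 1.1 kcal/mol. That count is mostly of cycloadditions, though, and a whole class of any kind can lie outside its margin. In this one class 383 steps are counted: median correction +4.8 kcal/mol, four fifths of them between +4.2 kcal/mol and +5.2 kcal/mol; this step lies inside that range. To estimate the reaction energy with zero-point energy of a further step of this class, add 4.8 kcal/mol to its electronic reaction energy and allow 0.6 kcal/mol (how far that range reaches from its median); such a margin covers the correction alone and says nothing of how accurate either reaction energy is. For this step the coarser estimate is -40.0 kcal/mol, the computed value -39.6 kcal/mol: 0.4 kcal/mol away, inside the coarser rule's margin of 1.1 kcal/mol. Worked with the class's median, -44.5 kcal/mol plus 4.8 kcal/mol comes to -39.7 kcal/mol, 0.1 kcal/mol from the computed -39.6 kcal/mol, inside the class's margin of 0.6 kcal/mol; on this step the class's rule is the closer of the two.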